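`C[Si:8](C)(C)[CH2:5][C:9](c1cc(F)cc(F)c1)=[O:2]`

Three methyl groups sit on Si8, and Si8 is bonded to C5, a methylene carbon. C5 is bonded to C9, the carbonyl carbon, which carries O2 and a phenyl ring with two fluorine atoms. On the left-hand side, Si8 and O2 share no bond. The step as drawn is `C[Si:8](C)(C)[CH2:5][C:9](c1cc(F)cc(F)c1)=[O:2]>>C[Si:8](C)(C)[O:2][C:9](c1cc(F)cc(F)c1)=[CH2:5]`. Reading the two sides against each other, Si8-O2 forms and Si8-C5 breaks, while C5-C9 rises to a double bond and C9-O2 drops to a single bond. As drawn, from left to right, this step is a 1,3-shift of a silyl group from carbon to oxygen.

What has to be known before any barrier for this step can be trusted? First, where the structures come from. The saddle point and the minima on both sides were optimised at B3LYP-D3(BJ)/def2-SVP in the gas phase, and every other level named here is a single point on those geometries. Three questions remain open. How high is the barrier at the geometry's own level? What is the reaction energy there? And how far do these numbers differ from level to level?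

Barriers are counted from the reactant at its lowest located minimum; unless something else is named they are given in electronic energy, in the gas phase, at B3LYP-D3(BJ)/def2-SVP. For the first question, the calculation gives a barrier of 34.2 kcal/mol in electronic energy above the reactant at its lowest located minimum at B3LYP-D3(BJ)/def2-SVP in the gas phase. The second is answered by a reaction energy of -7.2 kcal/mol in electronic energy between the separate, relaxed molecules of the two sides at B3LYP-D3(BJ)/def2-SVP in the gas phase.

What becomes of these numbers if only the basis set changes? One such single point yields a barrier of 33.5 kcal/mol in electronic energy above the reactant at its lowest located minimum at B3LYP-D3(BJ)/6-31G(d)//B3LYP-D3(BJ)/def2-SVP in the gas phase, and beside it stands a reaction energy of -6.9 kcal/mol in electronic energy between the separate, relaxed molecules of the two sides at B3LYP-D3(BJ)/6-31G(d)//B3LYP-D3(BJ)/def2-SVP in the gas phase. In electronic energy in the gas phase, the change from B3LYP-D3(BJ)/def2-SVP to B3LYP-D3(BJ)/6-31G(d)//B3LYP-D3(BJ)/def2-SVP moves the barrier, counted from the reactant at its lowest located minimum, by 0.7 kcal/mol, which counts as about the same.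

A second basis set needs the same test. Here the computed values are a barrier of 32.6 kcal/mol in electronic energy above the reactant at its lowest located minimum at B3LYP-D3(BJ)/def2-TZVP//B3LYP-D3(BJ)/def2-SVP in the gas phase and a reaction energy of -10.0 kcal/mol in electronic energy between the separate, relaxed molecules of the two sides at B3LYP-D3(BJ)/def2-TZVP//B3LYP-D3(BJ)/def2-SVP in the gas phase. In electronic energy in the gas phase, the change from B3LYP-D3(BJ)/def2-SVP to B3LYP-D3(BJ)/def2-TZVP//B3LYP-D3(BJ)/def2-SVP lowers the barrier, counted from the reactant at its lowest located minimum, by 1.6 kcal/mol.

What of a level that differs from the geometry's own in both functional and basis set? That single point comes to a barrier of 32.3 kcal/mol in electronic energy above the reactant at its lowest located minimum at B3LYP/6-31G(d)//B3LYP-D3(BJ)/def2-SVP in the gas phase, paired with a reaction energy of -7.5 kcal/mol in electronic energy between the separate, relaxed molecules of the two sides at B3LYP/6-31G(d)//B3LYP-D3(BJ)/def2-SVP in the gas phase. In electronic energy in the gas phase, the change from B3LYP-D3(BJ)/def2-SVP to B3LYP/6-31G(d)//B3LYP-D3(BJ)/def2-SVP lowers the barrier, counted from the reactant at its lowest located minimum, by 1.9 kcal/mol.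

One check is left: another functional on the geometry's own basis set. What does it give? The answer is a barrier of 36.1 kcal/mol in electronic energy above the reactant at its lowest located minimum at ωB97X-D/def2-SVP//B3LYP-D3(BJ)/def2-SVP in the gas phase, together with a reaction energy of -4.9 kcal/mol in electronic energy between the separate, relaxed molecules of the two sides at ωB97X-D/def2-SVP//B3LYP-D3(BJ)/def2-SVP in the gas phase. In electronic energy in the gas phase, the change from B3LYP-D3(BJ)/def2-SVP to ωB97X-D/def2-SVP//B3LYP-D3(BJ)/def2-SVP raises the barrier, counted from the reactant at its lowest located minimum, by 1.9 kcal/mol.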